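`CC(=O)[N-:1]/[N+:7](C)=[N:9]/C(F)(F)F.N#CC[C:6]#[CH:5]>>CC(=O)[N:1]1[N:7](C)[N:9](C(F)(F)F)[C:6](CC#N)=[CH:5]1`

`CC(=O)[N-:1]/[N+:7](C)=[N:9]/C(F)(F)F.Cl[C:6]#[CH:5]>>CC(=O)[N:1]1[N:7](C)[N:9](C(F)(F)F)[C:6](Cl)=[CH:5]1`

Taken from left to right as drawn, the one reaction is a 1,3-dipolar cycloaddition of an azimine to an alkyne and so is the other.

The azimine on the left-hand side is the same molecule in both reactions, `CC(=O)[N-:1]/[N+:7](C)=[N:9]/C(F)(F)F`: N1 carries the acetyl group and a formal negative charge, N7 carries a methyl group and a formal positive charge, and N9, joined to N7 by a double bond, carries the trifluoromethyl group. The other molecule on the left-hand side is a terminal alkyne, with hydrogen on C5 and the varied group on C6: `N#CC[C:6]#[CH:5]` in the cyanomethyl member, `Cl[C:6]#[CH:5]` in the chloro member. Each right-hand side is one molecule, `CC(=O)[N:1]1[N:7](C)[N:9](C(F)(F)F)[C:6](CC#N)=[CH:5]1` in the cyanomethyl member and `CC(=O)[N:1]1[N:7](C)[N:9](C(F)(F)F)[C:6](Cl)=[CH:5]1` in the chloro member, and it holds a ring of five atoms: N1, N7, N9, C6 and C5.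

The bond changes are common to both members. Two bonds form, N9-C6 and N1-C5. N9-N7 drops to a single bond, C6-C5 is a triple bond on the left-hand side and a double bond on the right-hand side, and the formal charges on N1 and N7 are gone.

The one group that is changed stands on C6: a cyanomethyl group in the cyanomethyl member, a chlorine atom in the chloro member. On both sides it sits directly on an atom whose bonds change, and on the right-hand side that atom is a ring atom bonded to N9 and C5. In the cyanomethyl member a methylene carbon is attached to C6, and the cyano group stands beyond it.

The level B3LYP-D3(BJ)/def2-SVP and the gas phase are common to the four reaction energies; either member's reaction energy is a difference between the separate, relaxed molecules of the two sides: right-hand side less left-hand side; two reaction energies within 1.0 kcal/mol of each other are too close to call; otherwise the more negative one is named as the lower; reactants and products keep the structures optimised at B3LYP-D3(BJ)/def2-SVP, where their harmonic frequencies are computed as well; free energy is meant at 298.15 K, with each molecule as an ideal gas at 1 atm; both reactions join two molecules into one; the entropy lost with the free motion of two molecules enters only the free energy, with a plus sign.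

In electronic energy, -73.4 kcal/mol is computed as the reaction energy of the cyanomethyl member, -69.8 kcal/mol as that of the chloro member; the cyanomethyl member's reaction energy is the lower of the two, by 3.6 kcal/mol.

In free energy the reaction energy of the cyanomethyl member is -55.5 kcal/mol and that of the chloro member -54.0 kcal/mol, so that the cyanomethyl member lies 1.5 kcal/mol lower.

Subtracting the cyanomethyl member's reaction energy from the chloro member's gives the energy of a formal exchange: the chloro member's reaction forwards, the cyanomethyl member's backwards.

The cyanomethyl member's reaction energy shifts by +17.9 kcal/mol between electronic energy and free energy; the chloro member's shifts by +15.8 kcal/mol; the difference reads +3.6 kcal/mol in electronic energy and +1.5 kcal/mol in free energy and so changes by 2.1 kcal/mol.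

In this class, where 570 pairs of 377 reactions are counted, the median sizes are 17.1 kcal/mol for the shift of a reaction energy and 0.7 kcal/mol for the change of a difference; in eight pairs out of ten the change stays at 1.3 kcal/mol or less; for the 447 pairs that can be ranked in electronic energy, the ranking in free energy is the same in 418, reversed in 1 and too close to call in 28; this pair was itself counted.

If a further pair from the class is to be judged, take the difference in free energy to be its value in electronic energy: within 1.3 kcal/mol of that value eight times out of ten; the lower member stays the lower in 418 of 447 pairs that can be ranked; for a single reaction energy the median shift is 17.1 kcal/mol, two times the difference's 0.7 kcal/mol or more; whether the harmonic treatment is right in itself, these counts do not say.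

Held against that rule, this pair's difference changes by 2.1 kcal/mol, outside the rule's 1.3 kcal/mol; the cyanomethyl member stays the lower member, in electronic energy and in free energy.

How often such an estimate holds was counted on some computed cases of the class; for further cases it may hold less often.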